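The forecaster could see the drawn structures, the list of bonds that change, and nothing numerical. The starting material is `CC(N)C(C)NC=O`, an open chain with a free amine at one end and a formamide at the other, written with labels as `CC(N[CH:7]=O)C(C)[NH2:1]`. The products are `CC1N[C:7](=O)[NH:1]C1C`, a ring of five atoms, and `[H][H]`. On the drawing, N1-C7 forms and closes that ring, H1-H7 forms as the hydrogen molecule, C7-H7 breaks and N1-H1 breaks. At the saddle point the reacting atoms N1, C7, H7 and H1 make a ring of four atoms. What the forecaster could not see was any energy, any distance or any bond order.

The forecaster reasoned that a four-center loss of hydrogen should be costly. It thought that the two hydrogen atoms, sitting on different heavy atoms, would have to meet while those heavy atoms themselves bond. The forecaster argued that the carbonyl group on C7 and the tether between N1 and C7 would help somewhat. It expected that the two old bonds to hydrogen would be paid back only toward the end by the two new bonds, so that the climb should stay steep. The forecaster assumed that the hydrogen molecule would have to be largely built before the heavy-atom frame relaxes. The forecaster concluded that the transition state should look like the products, with N1-C7 partly closed and N1-H1 clearly stretched.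

Now to the optimised saddle point, beginning with the ring-closing bond. The computed structure has an N1-C7 distance of 1.61 Å at the transition state, against an N1-C7 distance of 1.39 Å at the product end of the path. The blind forecast of 1.90 Å for N1-C7 at the transition state came out 0.29 Å too long. The amine hydrogen comes next: the geometry shows an N1-H1 distance of 1.16 Å, set beside an N1-H1 distance of 1.02 Å at the reactant end of the path. For this bond to hydrogen, the blind forecast of 1.40 Å for N1-H1 at the transition state came out 0.24 Å too long. The other two contacts of the four-membered ring are a C7-H7 distance of 1.77 Å and an H1-H7 distance of 1.25 Å. The saddle point carries a single imaginary frequency of 1537i cm-1, and in that motion H1-H7 makes up 62% of the stretching of the four forming and breaking bonds in the imaginary mode.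

How high is the climb? A word on conventions is needed here: barriers are counted from the minimum at the reactant end of the path; unless something else is named they are given in electronic energy, in the gas phase, at ωB97M-V/def2-TZVP//B3LYP-D3(BJ)/def2-SVP. The geometry level itself gives a barrier of 69.6 kcal/mol in electronic energy above the minimum at the reactant end of the path at B3LYP-D3(BJ)/def2-SVP in the gas phase. A second functional on the same geometries yields a barrier of 76.1 kcal/mol in electronic energy above the minimum at the reactant end of the path at M06-2X/def2-TZVP//B3LYP-D3(BJ)/def2-SVP in the gas phase. The reference value is a barrier of 73.7 kcal/mol in electronic energy above the minimum at the reactant end of the path at ωB97M-V/def2-TZVP//B3LYP-D3(BJ)/def2-SVP in the gas phase. The blind forecast of 72.0 kcal/mol for the barrier in electronic energy above the minimum at the reactant end of the path at ωB97M-V/def2-TZVP//B3LYP-D3(BJ)/def2-SVP in the gas phase came out 1.7 kcal/mol too low, which counts as a hit. Across the whole step the calculation finds a reaction energy of 3.3 kcal/mol in electronic energy between the minima at the two ends of the path at ωB97M-V/def2-TZVP//B3LYP-D3(BJ)/def2-SVP in the gas phase.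

What remains is how far each bond has come at the top. For that, the bond orders are of Wiberg's kind, in the IAO basis and the charges are IAO charges, at B3LYP-D3(BJ)/def2-SVP. On the heavy-atom side, N1-C7 stands at 66% of its change in bond order at the transition state, and C7-H7 stands at 67% of its change in bond order. On the hydrogen side, N1-H1 stands at 39% of its change in bond order, and H1-H7 stands at 26% of its change in bond order. In the pairwise view, at the transition state, H1-H7 is less advanced than N1-C7, and at the transition state, N1-H1 is less advanced than C7-H7. The forecaster's guess that the hydrogen molecule would be largely built first does not hold. The formyl hydrogen goes from 0.08 e on H7 at the reactant end of the path to -0.38 e on H7 at the transition state. Over all the bonds, on average the four forming and breaking bonds stand at 49% of their change in bond order. As to where the saddle point lies on the path, the blind forecast that the transition state would be late does not hold: the transition state is central.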